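`COC(=O)[C@:2]12C[C@](C)([N+](=O)[O-])[C@H:5]([CH:7]=[N:4]1)[N:9]=[N:6]2`

The bonds that have to be broken are C2-N6 and N9-C5, in the reaction `COC(=O)[C@:2]12C[C@](C)([N+](=O)[O-])[C@H:5]([CH:7]=[N:4]1)[N:9]=[N:6]2>>COC(=O)[C:2]1=[N:4][CH:7]=[CH:5][C@@](C)([N+](=O)[O-])C1.[N:9]#[N:6]`. The step drawn here, read from left to right, is a retro-Diels-Alder loss of dinitrogen from the bicyclic adduct of an azine and an alkene.

The reactant `COC(=O)[C@:2]12C[C@](C)([N+](=O)[O-])[C@H:5]([CH:7]=[N:4]1)[N:9]=[N:6]2` is a bicycle with two bridgehead atoms, C2 and C5, and three bridges of two atoms each join them. One bridge is the pair N6 and N9, linked by a double bond, with N6 bonded to C2 and N9 bonded to C5. Another is the pair N4 and C7, also linked by a double bond, with N4 bonded to C2 and C7 bonded to C5. The remaining bridge runs from a methylene carbon on C2 to a quaternary carbon on C5. Neither of these two carbons carries a label, and neither has a bond on the list of changes.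

The groups at the reacting atoms are few. C2 bears the ester group and has no hydrogen. C5 bears one hydrogen, and its neighbour in the remaining bridge holds a methyl group and a nitro group. C7 bears one hydrogen.

Now the changes as drawn. C2-N6 breaks and N9-C5 breaks, and no new bond closes between atoms that were apart. N6 and N9 leave as dinitrogen `[N:9]#[N:6]`, and N6-N9 rises to a triple bond. In the ring left behind, C2-N4 rises to a double bond, C7-N4 drops to a single bond, and C5-C7 rises to a double bond.

The other product is `COC(=O)[C:2]1=[N:4][CH:7]=[CH:5][C@@](C)([N+](=O)[O-])C1`, a single six-membered ring with one nitrogen atom, and the reactant already holds this ring. The ester group stays on C2, which is now a carbon of the double bond C2-N4. The carbon with the methyl and nitro groups stays bonded to C5, which is now a carbon of the double bond C5-C7.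

A bond's progress is the share made of its change in Wiberg bond order from end to end of the path; the energies, electronic, in the gas phase, at B3LYP-D3(BJ)/def2-SVP, count from the minimum at the reactant end of the path. 5.9 kcal/mol is the barrier, -37.7 kcal/mol the reaction energy. The saddle point in numbers: C2-N6 1.86 Å (bond order 0.54) and N9-C5 1.76 Å (bond order 0.63). On the mean the two breaking bonds have come 36% of their way at the saddle point; the 376 steps of its class computed alike show a median of 39%, eight of ten between 36% and 42%: this step lies at the lower edge of that span, within a point of its end. Cut in two at their median reaction energy, -35.3 kcal/mol, these steps stand so: the more downhill half has its saddle points at a median of 38%, the other half at 39%: within a point of each other: in this class the two halves do not part; this step is of the more downhill half. Three classes computed alike, in the order of their median reaction energies, each with that median and with the median of how far the bonds have come at its saddle points: this step's class, 376 steps: -35.3 kcal/mol, 39%; a [2,3]-sigmatropic rearrangement of an allylic sulfoxide or selenoxide (the Mislow-Evans type), 97 steps: -10.3 kcal/mol, 45%; an uncatalysed transfer of two hydrogens from an alcohol to a carbonyl group, 133 steps: +6.0 kcal/mol, 51%. Eight of ten or more of the steps of this step's class keep within 3 points of its median; allow for as much on a next step of the class. At the more reliable ωB97M-V/def2-TZVP the median reaction energy for the [2,3]-sigmatropic rearrangement of an allylic sulfoxide or selenoxide would be about -1 kcal/mol in place of -10.3 kcal/mol. In solution an allylic sulfoxide is as a rule more stable than its sulfenate, so that rearrangement usually runs slightly uphill.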